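`[BH3-:5][NH3+:4].Fc1ccccc1[C:2](C1CC1)=[O:8]>>[BH2:5][NH2:4].Fc1ccccc1[C@H:2](C1CC1)[OH:8]`

`[BH3-:5][NH3+:4].C1COC([C:2](C2CC2)=[O:8])O1>>[BH2:5][NH2:4].C1COC([C@@H:2](C2CC2)[OH:8])O1`

One class holds both reactions shown: taken from left to right as drawn, either one is a transfer of two hydrogens from an amine borane to a carbonyl group.

The single change between the two reactions is the group on C2: a 2-fluorophenyl ring in the 2-fluorophenyl member, a 1,3-dioxolan-2-yl ring in the 1,3-dioxolan-2-yl member. The left-hand side of each reaction holds two molecules. One is the amine borane, drawn with a negative formal charge on B5 and a positive one on N4, with H5 bonded to B5 and H4 bonded to N4. The other is a cyclopropyl ketone, in which C2 is double-bonded to O8. The right-hand side also holds two molecules: an uncharged species of B5 and N4 with two hydrogens on each atom, and a secondary alcohol with a defined configuration at C2. The H5-C2 and H4-O8 bonds are present on the right-hand side alone; the B5-H5 and H4-N4 bonds are gone, and C2-O8 drops to a single bond. On both sides of both reactions the changed group stands directly on C2, one of the atoms whose bonds change, with its attachment atom two bonds from O8. In the 2-fluorophenyl member the fluorine lies on the ring carbon next to the one bonded to C2; in the 1,3-dioxolan-2-yl member the ring carbon bonded to C2 carries both ring oxygens.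

One definition serves both members: right-hand side less left-hand side, taken between the separate, relaxed molecules of the two sides; which member has the lower, that is the more negative, reaction energy is said only for differences above 1.0 kcal/mol; neither the kind of energy nor the level changes: each number is an electronic reaction energy at B3LYP-D3(BJ)/def2-SVP; structures are not part of the comparison: reactants and products are the gas-phase ones in both media. The 2-fluorophenyl member has a reaction energy of -15.0 kcal/mol in the gas phase, the 1,3-dioxolan-2-yl member one of -21.4 kcal/mol: the 1,3-dioxolan-2-yl member is lower in reaction energy by 6.4 kcal/mol. In a conductor-like polarizable continuum model of acetonitrile the 2-fluorophenyl member shows a reaction energy of -4.8 kcal/mol, the 1,3-dioxolan-2-yl member one of -9.2 kcal/mol; the 1,3-dioxolan-2-yl member's reaction energy is the lower of the two, by 4.4 kcal/mol. The difference, the 1,3-dioxolan-2-yl member's reaction energy less the 2-fluorophenyl member's, is what a formal exchange would cost or give: the 1,3-dioxolan-2-yl member's reaction forwards together with the 2-fluorophenyl member's backwards. On going from the gas phase to the conductor-like model of acetonitrile the reaction energy of the 2-fluorophenyl member shifts by +10.2 kcal/mol, the one of the 1,3-dioxolan-2-yl member by +12.2 kcal/mol; the difference reads -6.4 kcal/mol in the gas phase and -4.4 kcal/mol in the conductor-like model of acetonitrile and so changes by 2.0 kcal/mol. For this class the count runs over 271 pairs, which draw on 249 reactions: the median shift of a reaction energy is 10.4 kcal/mol in size, the median change of a difference 0.6 kcal/mol; eight in ten differences change by 1.3 kcal/mol or less; for the 198 pairs that can be ranked in the gas phase, the ranking in the conductor-like model of acetonitrile is the same in 183, reversed in 1 and too close to call in 14; that count includes this pair. Looking ahead to the next pair of this class, the difference in the gas phase is kept as the estimate in the conductor-like model of acetonitrile, with 1.3 kcal/mol either way covering eight cases out of ten; of the 198 ranked pairs the ranking survives in 183; one reaction energy alone shifts by 10.4 kcal/mol in the median, at least double the 0.6 kcal/mol of a difference; the 1.3 kcal/mol reflects how the differences scatter, not how accurate the continuum model is. In this pair the difference changes by 2.0 kcal/mol, outside the rule's 1.3 kcal/mol; in the gas phase as in the conductor-like model of acetonitrile, the lower reaction energy belongs to the 1,3-dioxolan-2-yl member.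

How often such an estimate holds was counted on some computed cases of the class; for further cases it may hold less often.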